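How high is the barrier when this ring moves? Start with the drawing.

`N(c1nc(n[c:2]([N:10]2[CH2:9][C@@H:8]([CH2:7][C@H:11]([CH2:4]N)[CH2:5]2)[CH2:1][NH2:6])[n:3]1)N1C[C@@H](C[C@@H](C1)N)N)c1ccc(NC(=O)c2ccc(Cl)cc2)c(c1)O`

The step is a piperidine ring leaving its chair. Read the moving part off the labels: C8, C9, N10, C5, C11 and C7 form the ring, in that order, and the path returns from C7 to C8. N10 is the ring's nitrogen, and it is bonded to C2 of the triazine, whose neighbour in that ring is N3. C8 carries C1 and C11 carries C4, each the carbon of an aminomethyl arm, and H6 sits on the amine of the arm at C1. The triazine also carries another piperidine with its amino groups and an anilino group bearing a hydroxyl and a chlorobenzamide, and these simply come along for the ride. Every bond stays in place, and start and end are drawn alike. Both energies and geometries were obtained with OrbMol v2 (a neural network potential).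

The forecaster reasoned that conjugation with the electron-poor triazine held N10 almost planar, which already flattened that end of the ring and promised to ease the torsional cost of leaving the chair. Against that, C5 and C9 lay almost in the triazine plane and pressed on its ring nitrogens, and keeping the conjugation during the twist limited how freely N10 could move, so the forecaster judged that these effects roughly cancelled. The path was pictured as the familiar passage through a half-chair, with torsional strain peaking around C11, C7 and C8, away from the nitrogen. The forecaster noted that the aminomethyl arms on C8 and C11 were cis to each other and that in the twist-boat one of them tended to turn pseudo-axial or flagpole-like, adding a little steric cost near the transition state. The amine on C1 might repay this by reaching through H6 towards the other amine or N3, but that hydrogen bonding seemed to form properly only late, and the start might already hold some of it, leaving little stabilisation at the top. The forecaster therefore settled on a barrier slightly above that of plain cyclohexane.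

Now to the calculation. Counting starts at the starting form, with gas-phase electronic energy. The computation returns a barrier of 6.4 kcal/mol. A single initial conformer lies behind the barrier. For the barrier the guess was 11.5 kcal/mol, 5.1 kcal/mol too high. The potential was trained to match ωB97M-V in def2-TZVPD.

Now follow the ring from start to end. In the chair, C1 on C8 is equatorial and C4 on C11 is equatorial. A chair stands at the start and a twist-boat at the end. The ring's puckering amplitude moves from 0.57 Å through 0.60 Å at the transition state to 0.75 Å.

Watch the triazine end of the ring next. At the saddle point the angle sum at N10 comes to 360°; it is about 355° in the chair and about 360° in the twist-boat. At the saddle point the departure from flat about N10-C2 comes to about 0°.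

Then follow the arm on C8, whose amine can swing towards the triazine. In the chair the distance H6···N3 is 5.2 Å, at the saddle point 4.0 Å, in the twist-boat 2.2 Å.

Finally, compare the ends of the path. End minus start is 0.9 kcal/mol, too little to call one the lower. Other ways out of this chair, and the other chair, were not computed.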